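`N#Cc1cccc([C:5]#[N+:9][O-:8])c1.CO[C:4]#[C:3]C`

C5 of the nitrile oxide `N#Cc1cccc([C:5]#[N+:9][O-:8])c1` carries a benzene ring with a cyano group in the meta position, and it is bonded to N9, which is bonded to O8. This dipole is the same in all four members. Its partner is an alkyne with a methyl group on C3 and a group that varies on C4. The methoxy member is drawn in full as `N#Cc1cccc([C:5]#[N+:9][O-:8])c1.CO[C:4]#[C:3]C>>CO[c:4]1[c:5](-c2cccc(C#N)c2)[n:9][o:8][c:3]1C`. The other three members have the same bond pattern: C5-C4 forms and O8-C3 forms in the same step. At the transition state the reacting atoms form a ring of five atoms.

The variation sits directly on a reacting atom. C4 bears a methoxy group in `C[C:3]#[C:4]OC`, a bromine atom in `C[C:3]#[C:4]Br`, a hydroxymethyl group in `C[C:3]#[C:4]CO` and a methylthio group in `C[C:3]#[C:4]SC`. As drawn, the methoxy and methylthio members form a pair, with oxygen or sulfur bonded directly to C4. The bromo member also has a heteroatom on C4, a halogen. The hydroxymethyl member alone has carbon there, and its oxygen is bonded to that carbon.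

From the structures alone, the forecaster reasoned that bromine would pull electron density out of the triple bond and help the filled orbital of the dipole engage. The bromo member should therefore have the lowest barrier. The hydroxymethyl member was thought to behave like a plain alkyl-substituted alkyne and should come second. The forecaster argued that a lone pair on C4 would polarize the alkyne against the bonds required here. It also reasoned that joining C5 to the carbon bearing the lone pair would sacrifice part of that conjugation. The methoxy group should pay the heaviest penalty as the stronger donor, and the methylthio group should pay a smaller one as the weaker, softer donor.

How high are the barriers then? Here the level is ωB97M-V/def2-TZVP//B3LYP-D3(BJ)/def2-SVP in the gas phase, energies are told in electronic energy and a barrier is measured from the separated molecules, save where something else is named. The blind forecast that the barriers would rise in the order the bromo member, the hydroxymethyl member, the methylthio member and the methoxy member does not hold: in rising order of the barrier in electronic energy above the separated molecules at ωB97M-V/def2-TZVP//B3LYP-D3(BJ)/def2-SVP in the gas phase: the methylthio member, 13.6 kcal/mol, and the hydroxymethyl member, 13.8 kcal/mol, about the same; the methoxy member, 15.0 kcal/mol, and the bromo member, 15.1 kcal/mol, about the same. The calculation finds a range of 1.5 kcal/mol between the lowest and the highest value of the barrier in electronic energy above the separated molecules at ωB97M-V/def2-TZVP//B3LYP-D3(BJ)/def2-SVP in the gas phase in the series.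

What do the transition states look like? By bond order is meant the Wiberg bond order in the IAO basis, by charge the IAO charge, at B3LYP-D3(BJ)/def2-SVP. The transition state is early in all four members. For the forming bonds, the two forming bonds have made 19% of their change in bond order on average at the transition state of the methoxy member, and the two forming bonds have made 18% of their change in bond order on average at the transition state of the bromo member. Likewise, the two forming bonds have made 19% of their change in bond order on average at the transition state of the hydroxymethyl member, and the two forming bonds have made 19% of their change in bond order on average at the transition state of the methylthio member. How evenly do the two bonds change? The optimised structures have a synchronicity of 0.86 at the transition state of the methoxy member and a synchronicity of 0.90 at the transition state of the bromo member. The remaining pair have a synchronicity of 0.89 at the transition state of the hydroxymethyl member and a synchronicity of 0.91 at the transition state of the methylthio member.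

The atom that bears the varied group comes next. The computed charges are 0.08 e on C4 at the transition state of the methoxy member and -0.24 e on C4 at the transition state of the bromo member, alongside -0.13 e on C4 at the transition state of the hydroxymethyl member and -0.26 e on C4 at the transition state of the methylthio member. Does the charge on C4 go along with the barrier here?

Among the four members, in two of the three pairs that differ in both, the lower barrier in electronic energy above the separated molecules at ωB97M-V/def2-TZVP//B3LYP-D3(BJ)/def2-SVP in the gas phase goes with the more negative charge on C4 at the transition state, in the other one with the more positive: the two do not go one way together; in one further pair the barrier differs though that charge does not.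

Now the charge on the carbon that bears the methyl group. In rising order of the charge on C3 at the transition state: the methoxy member, -0.08 e; the methylthio member, -0.01 e; the bromo member, 0.02 e, and the hydroxymethyl member, 0.02 e, about the same. Does the charge on C3 go along with the barrier here?

Among the four members, in two of the three pairs that differ in both, the lower barrier in electronic energy above the separated molecules at ωB97M-V/def2-TZVP//B3LYP-D3(BJ)/def2-SVP in the gas phase goes with the more positive charge on C3 at the transition state, in the other one with the more negative: the two do not go one way together; in one further pair the barrier differs though that charge does not.

Now the reaction energies. In rising order of the reaction energy in electronic energy between the separate, relaxed molecules of the two sides at ωB97M-V/def2-TZVP//B3LYP-D3(BJ)/def2-SVP in the gas phase: the methoxy member, -90.8 kcal/mol; the bromo member, -88.9 kcal/mol; the hydroxymethyl member, -87.4 kcal/mol, and the methylthio member, -86.5 kcal/mol, about the same. Does the reaction energy go along with the barrier here?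

Among the four members, in every pair that differs in both, the lower barrier in electronic energy above the separated molecules at ωB97M-V/def2-TZVP//B3LYP-D3(BJ)/def2-SVP in the gas phase goes with the higher reaction energy between the separate, relaxed molecules of the two sides.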